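`C1CC1[N+:7](=[CH2:2])[O-:6].c1coc([C:3]#[N:1])n1>>c1coc([C:3]2=[N:1][CH2:2][N:7](C3CC3)[O:6]2)n1`

`C1CC1[N+:7](=[CH2:2])[O-:6].C1COC([C:3]#[N:1])O1>>C1COC([C:3]2=[N:1][CH2:2][N:7](C3CC3)[O:6]2)O1`

The two reactions drawn here belong to one class: read from left to right, each is a 1,3-dipolar cycloaddition of a nitrone to a cyano group.

The single change between the two structures lies on C3, the carbon of the cyano group and a reacting atom that gains a bond: the oxazol-2-yl member has an oxazol-2-yl ring bonded there, the 1,3-dioxolan-2-yl member a 1,3-dioxolan-2-yl ring. The oxazol-2-yl ring is five-membered, holds one oxygen, one nitrogen and three carbons, and is attached through the carbon between its two heteroatoms. The 1,3-dioxolan-2-yl ring is a five-membered ring of two oxygens and three carbons, attached through the carbon between its oxygens. The nitrone is the same in both members: N7 carries a cyclopropyl group and a formal positive charge, is double-bonded to the methylene carbon C2, and is single-bonded to O6, which carries a formal negative charge. Two bonds form in each reaction: C2-N1 joins the methylene carbon to the cyano nitrogen, and O6-C3 joins the nitrone oxygen to the cyano carbon. No bond between two atoms breaks. C2-N7 drops to a single bond, and N1-C3 goes from a triple to a double bond. Each product is a neutral five-membered ring of C3, N1, C2, N7 and O6.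

Every barrier below is computed at B3LYP-D3(BJ)/def2-SVP in the gas phase; two barriers that lie 1.0 kcal/mol or less apart count as too close to call; each structure is optimised at B3LYP-D3(BJ)/def2-SVP, and the harmonic frequencies are computed on it at the same level; the two barriers have the same kind of zero: the separated molecules; a zero-point-corrected energy holds the electronic energy and the zero-point energy of the harmonic vibrations. The oxazol-2-yl member's barrier stands at 9.5 kcal/mol and the 1,3-dioxolan-2-yl member's at 6.1 kcal/mol in electronic energy; between the two lies a gap of 3.4 kcal/mol, the 1,3-dioxolan-2-yl member being the lower. The oxazol-2-yl member comes to a barrier of 10.8 kcal/mol in the zero-point-corrected energy, the 1,3-dioxolan-2-yl member to one of 7.9 kcal/mol; between the two lies a gap of 2.9 kcal/mol, the 1,3-dioxolan-2-yl member being the lower. The change from electronic energy to the zero-point-corrected energy moves the oxazol-2-yl member's barrier by +1.3 kcal/mol and the 1,3-dioxolan-2-yl member's by +1.8 kcal/mol; with its sign, as the 1,3-dioxolan-2-yl member's barrier less the oxazol-2-yl member's, the gap reads -3.4 kcal/mol and then -2.9 kcal/mol: a move of 0.5 kcal/mol. Across 36 counted pairs of 31 reactions in this class, a single barrier moves by a median of 1.5 kcal/mol, the gap of a pair by a median of 0.2 kcal/mol, signs left aside; eight of ten gaps stay within 0.3 kcal/mol; counted over the 26 pairs whose gap is called in electronic energy: the same order in the zero-point-corrected energy in 25, the other order in none, too close to call in 1; this pair is among those counted. If a further pair of this class is in question, carry the gap over from electronic energy to the zero-point-corrected energy unchanged and allow 0.3 kcal/mol, which covers eight cases of ten; a barrier by itself moves by 1.5 kcal/mol in the median, at least twice as far as a gap (0.2 kcal/mol); the 0.3 kcal/mol comes from the spread of the gaps' moves and says nothing of the error of the harmonic treatment. This pair's own move of the gap, 0.5 kcal/mol, lies beyond the 0.3 kcal/mol that covers eight cases of ten; the 1,3-dioxolan-2-yl member has the lower barrier in electronic energy and in the zero-point-corrected energy alike: the order holds.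

How often such an estimate holds was counted on some computed cases of the class; for further cases it may hold less often.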